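Which bonds change when acetic acid meets hydroxyguanidine, and how high is the barrier of that step?

Start with the drawing, because every group on the reacting atoms can be read from it: `C[C:4](=O)[OH:2].N[C:8](N)=[N:1]O>>C[C:4](=O)[N:1](O)[C:8](N)(N)[OH:2]`. In acetic acid, C4 carries a methyl group, a carbonyl oxygen and the hydroxyl oxygen O2. In hydroxyguanidine, C8 carries two amino groups and a double bond to N1, and N1 carries a hydroxyl group of its own.

In this step, as in every member of its class, a carbon-nitrogen bond forms, a carbon-oxygen bond forms, a carbon-oxygen bond breaks and a carbon-nitrogen double bond becomes a single bond; the members are steps that start from two molecules, all from a public data set and recomputed here. In the steps of one class the same bonds change and the same ones share an atom; the members have at most 10 non-hydrogen atoms.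

Now put the labels on those changes. Both molecules are neutral as drawn, and the two of them combine into one neutral product, with nothing split off. C4-N1 forms, joining the carbonyl carbon of the acid to the nitrogen of its partner. O2-C8 forms, linking the hydroxyl oxygen of the acid to the central carbon of hydroxyguanidine. C4-O2 breaks, and C8-N1 drops to a single bond. The reacting atoms are two carbons, one nitrogen and one oxygen, and at the saddle point C4, O2, C8 and N1 form a ring of four atoms. The product is new in two places: N1 now bears the acetyl group, and C8 now bears the hydroxyl group of O2.

Counted from the separated molecules: electronic energies, gas phase, geometries from B3LYP-D3(BJ)/def2-SVP throughout. The barrier of this step: 33.4 kcal/mol at B3LYP-D3(BJ)/def2-SVP; 38.5 kcal/mol at ωB97M-V/def2-TZVP; the move, +5.1 kcal/mol. For that change the class's median is +4.3 kcal/mol over 70 steps computed alike; eight of ten lie between +2.3 kcal/mol and +7.9 kcal/mol; this step lies inside that span. What carries over to a next step computed alike is the barrier at B3LYP-D3(BJ)/def2-SVP plus the class's median, with an allowance of 3.6 kcal/mol, as an estimate of the barrier at ωB97M-V/def2-TZVP: of the steps counted, eight of ten or more bear that out. If nothing is added, this step's barrier at B3LYP-D3(BJ)/def2-SVP is 5.1 kcal/mol off the one at ωB97M-V/def2-TZVP; with the median added the sum reads 37.7 kcal/mol and misses by 0.8 kcal/mol: within the allowance. This step belongs to the 70 steps counted.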